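In `FC(F)[S@@:5](=[O:1])[S:7][CH:4]1CCCC1`, the sulfur S5 bears a difluoromethyl group and a double bond to O1, and it is joined to a second sulfur, S7. S7 links S5 to C4. C4 is a carbon of a ring of five carbons, and it bears the hydrogen H4. Both sulfurs and the oxygen therefore lie within a short chain that runs from O1 to H4.

What becomes of these atoms? The reaction as drawn is `FC(F)[S@@:5](=[O:1])[S:7][CH:4]1CCCC1>>FC(F)[S:5][OH:1].C1CC[C:4](=[S:7])C1`. On the right stand two molecules: the ring now has a carbon-sulfur double bond at C4, and S5 keeps its difluoromethyl group and holds O1, which now bears the former H4. H4-O1 forms, while H4-C4 and S7-S5 break. C4-S7 rises to a double bond, and S5-O1 drops to a single bond. The step drawn here, read from left to right, is a syn elimination of a thiosulfinate over five centres, giving a thiocarbonyl compound and a sulfenic acid.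

Where do the structures of the calculation come from? The minima on both sides and the saddle point between them, at which the reacting atoms form a ring of five atoms, were optimised at B3LYP-D3(BJ)/def2-SVP. Every other level here is a single point on those geometries.

How high is the barrier, what is the reaction energy, and how far do these numbers differ from level to level? For the energies that come next, unless the sentence names something else, read every energy as electronic energy at B3LYP-D3(BJ)/def2-SVP in the gas phase and every barrier as measured from the reactant at its lowest located minimum. The geometry's own level comes first, and the calculation gives a barrier that comes to 15.0 kcal/mol in electronic energy above the reactant at its lowest located minimum at B3LYP-D3(BJ)/def2-SVP in the gas phase. For the two sides of the step it gives a reaction energy that comes to 5.8 kcal/mol in electronic energy between the separate, relaxed molecules of the two sides at B3LYP-D3(BJ)/def2-SVP in the gas phase.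

What does a single point at B3LYP/6-31G(d) make of the same structures? The answer for the saddle point is a barrier that comes to 18.2 kcal/mol in electronic energy above the reactant at its lowest located minimum at B3LYP/6-31G(d)//B3LYP-D3(BJ)/def2-SVP in the gas phase. Between the two sides stands a reaction energy that comes to 0.3 kcal/mol in electronic energy between the separate, relaxed molecules of the two sides at B3LYP/6-31G(d)//B3LYP-D3(BJ)/def2-SVP in the gas phase. In electronic energy in the gas phase, the change from B3LYP-D3(BJ)/def2-SVP to B3LYP/6-31G(d)//B3LYP-D3(BJ)/def2-SVP raises the barrier, counted from the reactant at its lowest located minimum, by 3.2 kcal/mol.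

What comes from B3LYP-D3(BJ)/def2-TZVP, where the basis set alone differs from the level of the geometry? This single point yields a barrier that comes to 22.2 kcal/mol in electronic energy above the reactant at its lowest located minimum at B3LYP-D3(BJ)/def2-TZVP//B3LYP-D3(BJ)/def2-SVP in the gas phase. For the two sides it yields a reaction energy that comes to 11.7 kcal/mol in electronic energy between the separate, relaxed molecules of the two sides at B3LYP-D3(BJ)/def2-TZVP//B3LYP-D3(BJ)/def2-SVP in the gas phase. In electronic energy in the gas phase, the change from B3LYP-D3(BJ)/def2-SVP to B3LYP-D3(BJ)/def2-TZVP//B3LYP-D3(BJ)/def2-SVP raises the barrier, counted from the reactant at its lowest located minimum, by 7.2 kcal/mol.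

One level remains, with another functional and another basis set: what does ωB97X-D/6-311+G(d,p) give on these geometries? For the saddle point the calculation has a barrier that comes to 19.7 kcal/mol in electronic energy above the reactant at its lowest located minimum at ωB97X-D/6-311+G(d,p)//B3LYP-D3(BJ)/def2-SVP in the gas phase. For the two sides it has a reaction energy that comes to -1.1 kcal/mol in electronic energy between the separate, relaxed molecules of the two sides at ωB97X-D/6-311+G(d,p)//B3LYP-D3(BJ)/def2-SVP in the gas phase. In electronic energy in the gas phase, the change from B3LYP-D3(BJ)/def2-SVP to ωB97X-D/6-311+G(d,p)//B3LYP-D3(BJ)/def2-SVP raises the barrier, counted from the reactant at its lowest located minimum, by 4.7 kcal/mol. Outside that comparison, ωB97M-V/def2-TZVP, which benchmarks usually find more accurate, gives this step a barrier of 26.7 kcal/mol and a reaction energy of +9.8 kcal/mol on the same geometries. In electronic energy the step is therefore uphill, not downhill.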